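`N[C:5](N)=[C:1](/[C:8](N)=N\O)[NH2:6]`

C8-C5 has to form and C8-C1 has to break in the reaction `N[C:5](N)=[C:1](/[C:8](N)=N\O)[NH2:6]>>N[C:5](N)([C-:1]=[NH2+:6])/[C:8](N)=N\O`. A class here gathers steps in which the same bonds change; in this step a carbon-carbon bond forms, a carbon-carbon bond breaks, a carbon-nitrogen single bond becomes a double bond and a carbon-carbon double bond becomes a single bond; its fellow members are steps that start from one molecule, from a public data set, recomputed here. In the steps of one class the same bonds change and the same ones share an atom; the members have at most 10 non-hydrogen atoms. The reactant is a neutral, acyclic molecule built on a chain of three carbons, C5, C1 and C8, with C1 at its centre. C5 carries two amino groups and is doubly bonded to C1. C1 carries the amino nitrogen N6, and its remaining bond goes to C8. C8 carries an amino group and is doubly bonded to the nitrogen of a hydroxyimino group. In the step, C8 parts from C1 and attaches to C5. C1-C5 drops to a single bond, and C1-N6 rises to a double bond. At the saddle point, three of the four labelled atoms form a ring, and the other labelled atom lies outside it. In the product, C5 bears four single bonds, the new one to C8 among them. C1 is bonded to C5 and N6 alone and bears a formal negative charge, while N6 bears two hydrogens and a formal positive charge.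

B3LYP-D3(BJ)/def2-SVP, gas phase, for energies, geometries and harmonic frequencies alike; in this class one molecule passes through the saddle point, and both barriers count from the minimum at the reactant end of the path. A barrier with zero-point energy is the electronic barrier plus the change in the energy that vibrations retain at absolute zero. This step has an electronic barrier of 61.9 kcal/mol; with zero-point energy it stands at 60.1 kcal/mol: a correction of -1.8 kcal/mol. Four in five of 110 counted steps of the class show a correction from -2.6 kcal/mol to -1.6 kcal/mol, median -2.0 kcal/mol; this step's correction lies inside that range. On a further step of the class take 2.0 kcal/mol off the electronic barrier and keep a margin of 0.6 kcal/mol: that held in at least four of five counted steps. On this step the rule predicts 59.9 kcal/mol, the calculation finds 60.1 kcal/mol, 0.2 kcal/mol away, inside the margin.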